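`N[C:7](N)=[N:2]O.C/[CH:6]=[CH:8]\N`

What sits at the reacting atoms as drawn? C7 carries two amino groups and N2 a hydroxy group, and a double bond joins these two atoms. Across the other double bond, C6 carries a methyl group and C8 an amino group, each with one hydrogen, and the methyl and amino groups are drawn cis. The reaction is `N[C:7](N)=[N:2]O.C/[CH:6]=[CH:8]\N>>C[C@@H:6]1[C:7](N)(N)[N:2](O)[C@@H:8]1N`. In this step a carbon-carbon bond forms, a carbon-nitrogen bond forms, a carbon-carbon double bond becomes a single bond and a carbon-nitrogen double bond becomes a single bond; the steps of its class, steps that start from two molecules, taken from a public data set and computed anew, all share this pattern of bonds between the same elements. Of a structure only the changing bonds, and which of them have an atom in common, decide on membership; 10 non-hydrogen atoms is the largest member's size.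

What are the two molecules? One partner is hydroxyguanidine, with C7 as its guanidine carbon. The other is an enamine, a three-carbon chain whose alkene carbons are C6 and C8.

Which bonds change? C6-C7 forms, joining the methyl-bearing alkene carbon to the guanidine carbon. C8-N2 forms, joining the amino-bearing alkene carbon to the nitrogen that bears the hydroxy group. C8-C6 drops to a single bond, and C7-N2 drops to a single bond. At the saddle point the reacting atoms form a ring of four atoms.

What is new in the product? It is an azetidine, and its four-membered ring holds both new bonds. C7 is now a ring carbon bearing two amino groups, N2 a ring nitrogen bearing the hydroxy group, and C6 and C8 are drawn as stereocentres.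

Barriers from the separated molecules, in electronic energy, in the gas phase, on geometries optimised at B3LYP-D3(BJ)/def2-SVP.

Between B3LYP/def2-SVP and B3LYP-D3(BJ)/def2-SVP this step's barrier moves by -8.4 kcal/mol: from 58.2 kcal/mol to 49.8 kcal/mol. That move has a median of -7.2 kcal/mol in its class (85 steps computed alike) and runs from -8.4 kcal/mol to -5.9 kcal/mol in eight of ten: this step lies at the lower edge of that span. For a next step of this class computed alike, add the class's median to its barrier at B3LYP/def2-SVP and allow 1.3 kcal/mol either way for the barrier at B3LYP-D3(BJ)/def2-SVP: in the class itself that held for eight of ten or more of the steps. With nothing added this step's barrier at B3LYP/def2-SVP lies 8.4 kcal/mol from the one at B3LYP-D3(BJ)/def2-SVP; the class's median brings it to 51.0 kcal/mol, which is 1.2 kcal/mol off: within the allowance. This step is one of the 85 steps counted.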